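Notes to self on this step. Bonds to make and break in `[H]/N=C\[C:5](=N\[H])[C:3](=[O:2])[NH2:1]>>[O+:2]#[C-:3].[H]/N=C\[C:5](=N\[H])[NH2:1]`: C5-N1 forms, C3-C5 breaks, C3-N1 breaks. C3-O2 is drawn double in the reactant and triple in carbon monoxide, `[C-]#[O+]`. Everything else in the drawing stays as it is.

Now the atoms one at a time. In the reactant C5 has three neighbours: a doubly bonded nitrogen with one hydrogen, a carbon with its own doubly bonded nitrogen, and C3. C3 is the carbonyl carbon, bonded to O2, C5 and N1. N1 is an amino nitrogen with two hydrogens. Both C5 and N1 are bonded to C3, so the new bond joins two neighbours of one atom. In the other product, `[H]/N=C\[C:5]([NH2:1])=N\[H]`, N1 stands on C5 and keeps its two hydrogens. C5 has swapped C3 for N1, so its count of neighbours stays at three. C3 is left with O2 alone.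

Open questions: how high is the top of the path, where does it lie in the stretch in which the bonds change, and do these bonds change together or one after the other?

Bookkeeping: what follows is electronic energy at B3LYP-D3(BJ)/def2-SVP in the gas phase wherever nothing else is named, with each barrier counted from the minimum at the reactant end of the path. Also, the bond orders are of Wiberg's kind, in the IAO basis.

On the climb, look at the gap between C5 and N1, and at the two bonds from C3 that have to break. 24% into the stretch of the path in which the bonds change, the electronic energy at B3LYP-D3(BJ)/def2-SVP in the gas phase stands at 48.7 kcal/mol above the minimum at the reactant end of the path; C5-N1 is 2.01 Å long (bond order 0.15), C3-C5 is 1.49 Å long (0.94), C3-N1 is 1.49 Å long (0.92).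

The next thing to find is the top. Where does it stand? The transition state comes at 52% of the stretch of the path in which the bonds change, and judged by how far the bond changes have come, the transition state is central. How many stages are there on the way through? The path runs in one stage. And how high is that top? The climb comes out as a barrier of 81.8 kcal/mol in electronic energy above the minimum at the reactant end of the path at B3LYP-D3(BJ)/def2-SVP in the gas phase. Beside it stands a barrier of 81.4 kcal/mol in electronic energy above the minimum at the reactant end of the path at ωB97M-V/def2-TZVP//B3LYP-D3(BJ)/def2-SVP in the gas phase.

Now the molecule at the top. Three of the four labelled atoms form a ring at the transition state, and a bond that changes lies outside it. The distances to read there are the same three as on the climb: C5-N1, C3-C5 and C3-N1. 52% into the stretch of the path in which the bonds change, the electronic energy at B3LYP-D3(BJ)/def2-SVP in the gas phase stands at 81.8 kcal/mol above the minimum at the reactant end of the path; C5-N1 is 1.66 Å long (bond order 0.63), C3-C5 is 1.54 Å long (0.82), C3-N1 is 1.79 Å long (0.53).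

The point at 52% of that stretch is not the path's end: its energy stands 66.3 kcal/mol above the minimum at the product end of the path. The step has a 15.5 kcal/mol reaction energy in electronic energy between the minima at the two ends of the path at B3LYP-D3(BJ)/def2-SVP in the gas phase.

Do the bonds change together or one after the other? Along the path C3-C5 lags behind C5-N1, and along the path C3-C5 lags behind C3-N1. Where along the stretch does each bond pass its own midpoint? C5-N1 reaches half of its change at 50% of the stretch of the path in which the bonds change, C3-N1 reaches half of its change at 47% of that stretch, and C3-C5 reaches half of its change at 70% of that stretch. For steps of this kind the more reliable ωB97M-V/def2-TZVP puts the reaction energy about 7 kcal/mol lower than B3LYP-D3(BJ)/def2-SVP does, which would make it about +8 kcal/mol for this step.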